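`Brc1ccc([C@@H:9]([CH3:4])[O:5][CH:6]=[O:8])cc1`

Start with what sits on the reacting atoms. C9 carries four things as drawn: a benzene ring, one hydrogen, the methyl carbon C4 and the ester oxygen O5. The benzene ring has six carbons, and a bromine atom stands on the carbon opposite the one joined to C9. C4 is a plain methyl group, three hydrogens with H4 among them, and its one other bond goes to C9. O5 links C9 to C6. C6 is a formyl carbon: it bears one hydrogen and a double bond to O8, with no alkyl or aryl group on it. So the reactant `[CH3:4][C@@H:9]([O:5][CH:6]=[O:8])c1ccc(Br)cc1` is the formate ester of a secondary benzylic alcohol, and C9 is its stereocentre, drawn as one configuration. The products are para-bromostyrene `C=Cc1ccc(Br)cc1` and formic acid `O=CO`. With the labels on, the step runs `Brc1ccc([C@@H:9]([CH3:4])[O:5][CH:6]=[O:8])cc1>>Brc1ccc([CH:9]=[CH2:4])cc1.[O:5]=[CH:6][OH:8]`.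

As drawn, from left to right, this step is an ester pyrolysis (syn elimination of an acid from a carboxylic or carbonic ester).

Now the account, atom by atom. Where does the hydrogen on C4 go? H4 starts on C4 and ends on O8, the carbonyl oxygen of the ester: H4-C4 breaks and H4-O8 forms. C9-O5 breaks in the same step, which parts the ester on its alkyl side. C4-C9 rises to a double bond, so C4 ends as a methylene end with two hydrogens, and C9 ends as an alkene carbon with the benzene ring and its one hydrogen still on it. The stereocentre is gone in the styrene. On the acid side, O5-C6 rises to a double bond and C6-O8 drops to a single bond. The two oxygens swap roles: O5, the ester oxygen, becomes the carbonyl oxygen of formic acid, and O8 becomes its hydroxyl oxygen, carrying the former H4. The count for the step is one bond forming, two breaking and three changing order. At the saddle point the reacting atoms form a ring of six atoms: H4, C4, C9, O5, C6 and O8. The bromine, the benzene ring and the hydrogen on C6 stay as they are from one side of the arrow to the other.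

How far a bond has come means the share that it has made of its change in Wiberg bond order between the path's two ends; energies are electronic, at B3LYP-D3(BJ)/def2-SVP, in the gas phase, counted from the minimum at the reactant end of the path. 40.7 kcal/mol up to the saddle point, +8.7 kcal/mol from end to end of the path. The saddle point has H4-O8 at 1.41 Å (bond order 0.29), H4-C4 at 1.25 Å (bond order 0.55) and C9-O5 at 2.19 Å (bond order 0.25). The 208 steps of its class, computed alike, have a median of 53% for how far the three forming and breaking bonds have come at the saddle point, and eight of ten lie between 50% and 55%; here it is 51% on the mean: this step lies at the lower edge of that span, within a point of its end. Up to a reaction energy of +8.8 kcal/mol, their median, these steps make up the less uphill half, with saddle points at a median of 52%; the other half at 53%: within a point of each other: in this class the two halves do not part; this step is of the less uphill half. Three classes computed alike, in the order of their median reaction energies, each with that median and with the median of how far the bonds have come at its saddle points: a gas-phase shift of a hydrogen from oxygen to silicon within the Lewis adduct of a silylene with a single water or alcohol molecule, the second half of the insertion into the O-H bond, 97 steps: -55.3 kcal/mol, 60%; a ring closure of an alpha-diazoimine to a 1,2,3-triazole, 70 steps: -21.4 kcal/mol, 20%; this step's class, 208 steps: +8.8 kcal/mol, 53%. On a next step of this step's class allow for 3 points to either side of the class's median: eight of ten or more of its steps lie within that.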